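`CC[N+:9](=[CH2:7])[O-:4].C[C:3]#[CH:2]>>CC[N:9]1[CH2:7][C:3](C)=[CH:2][O:4]1`

`C=CC[N+:9](=[CH2:7])[O-:4].C[C:3]#[CH:2]>>C=CC[N:9]1[CH2:7][C:3](C)=[CH:2][O:4]1`

The two reactions shown share their class: either one, taken from left to right as drawn, is a 1,3-dipolar cycloaddition of a nitrone to an alkyne.

The single change between the two structures: the ethyl member carries an ethyl group on N9 where the allyl member carries an allyl group. The left-hand side of each holds two molecules: the nitrone, with C7 double-bonded to N9, a formal positive charge on N9 and a formal negative charge on O4, and the alkyne, with its triple bond C3-C2. The right-hand side of each holds one molecule, a ring of five atoms running N9, C7, C3, C2, O4, with no formal charges. Both members make the same changes. C7-C3 forms and O4-C2 forms. C7-N9 drops to a single bond and C3-C2 drops to a double bond. No bond is gone. The changed group sits on N9 on both sides, directly on an atom whose bonds change.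

The reaction energies compared are electronic ones, from the single level B3LYP-D3(BJ)/def2-SVP; right-hand side less left-hand side, taken between the separate, relaxed molecules of the two sides: that is either member's reaction energy; reactants and products keep their gas-phase structures, and the solvent model is applied to these in a single-point calculation; lower means more negative or less positive, and a lower member is named only where the two differ by more than 1.0 kcal/mol.

In the gas phase the reaction energy of the ethyl member is -47.8 kcal/mol and that of the allyl member -49.0 kcal/mol, so that the allyl member lies 1.2 kcal/mol lower.

The ethyl member has a reaction energy of -42.7 kcal/mol in a conductor-like polarizable continuum model of acetonitrile, the allyl member one of -43.8 kcal/mol; the two differ by 1.1 kcal/mol, with the allyl member the lower.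

Run the allyl member's reaction forwards and the ethyl member's backwards, on paper: the energy of that exchange is the allyl member's reaction energy less the ethyl member's.

The ethyl member's reaction energy shifts by +5.1 kcal/mol between the gas phase and the conductor-like model of acetonitrile; the allyl member's shifts by +5.2 kcal/mol; with its sign, the difference is -1.2 kcal/mol before and -1.1 kcal/mol after the change, 0.1 kcal/mol apart.

For this class the count runs over 301 pairs, which draw on 307 reactions: signs aside, the median is 5.4 kcal/mol for a reaction energy's shift and 0.4 kcal/mol for a difference's change, and 1.0 kcal/mol bounds the change in eight pairs out of ten; a lower member is named in the gas phase in 193 pairs; in the conductor-like model of acetonitrile that member stays lower in 174, gives way in none, and the call is too close in 19; that count includes this pair.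

If the pair is a new one of this class, the difference in the gas phase is kept as the estimate in the conductor-like model of acetonitrile, with 1.0 kcal/mol either way covering eight cases out of ten; the ranking is kept in 174 of 193 ranked pairs; single reaction energies are shifted at least twice as much, 5.4 kcal/mol against 0.4 kcal/mol in the median; the counts compare one setting with the other and give no verdict on the continuum model.

For this pair the rule is off by 0.1 kcal/mol, a miss within the 1.0 kcal/mol that covers eight pairs in ten; in the gas phase as in the conductor-like model of acetonitrile, the lower reaction energy belongs to the allyl member.

How often such an estimate holds was counted on some computed cases of the class; for further cases it may hold less often.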